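`COC(OC)[N:3]=[C:5]=[N:10]C.C[C:9](=[O:8])[OH:4]`

The structures as drawn place a methyl group on N10 and a dimethoxymethyl group on N3, with C5 between the two nitrogens, double-bonded to each and bearing no other substituent; in the acid, C9 carries a methyl group, a double bond to O8 and a single bond to O4, and O4 holds H4: `COC(OC)[N:3]=[C:5]=[N:10]C.C[C:9](=[O:8])[OH:4]>>COC(OC)/[N:3]=[C:5](/[NH:10]C)[O:8][C:9](C)=[O:4]`. As drawn, from left to right, this step is an addition of a carboxylic acid to a carbodiimide over a ring of six, giving the O-acylisourea. Two bonds form and one breaks. O4-H4 breaks, and H4 is taken up at the methyl-bearing nitrogen, where N10-H4 forms. C5-O8 forms between the carbodiimide carbon and the acid oxygen that held no hydrogen. N10-C5 drops to a single bond. The two acid oxygens exchange their roles: O8-C9 drops to a single bond and C9-O4 rises to a double bond. In the product, C5 bears O8, N10 and N3, N10 holds the former H4 beside its methyl group, and O8 bridges C5 and C9. Electronic energies in the gas phase, barriers from the separated molecules; both levels on geometries from B3LYP-D3(BJ)/def2-SVP. At B3LYP/def2-SVP this step's barrier is 8.0 kcal/mol, at B3LYP-D3(BJ)/def2-SVP 2.0 kcal/mol: a move by -6.0 kcal/mol. The median move among 53 steps of its class computed alike is -4.8 kcal/mol; eight of ten of those steps lie between -5.6 kcal/mol and -4.3 kcal/mol: this step lies under the lower end of that span. For a next step computed alike, put the B3LYP-D3(BJ)/def2-SVP barrier at the B3LYP/def2-SVP barrier plus the class's median, allowance 0.8 kcal/mol: in the class itself that held for eight of ten or more of the steps. This step's own barriers, 8.0 kcal/mol at B3LYP/def2-SVP and 2.0 kcal/mol at B3LYP-D3(BJ)/def2-SVP, differ by 6.0 kcal/mol; the median puts the sum at 3.2 kcal/mol, a distance of 1.2 kcal/mol: outside the allowance. This step is one of the 53 steps counted. B3LYP-D3(BJ)/def2-SVP puts this step's barrier too low: on the same geometries ωB97M-V/def2-TZVP gives 8.5 kcal/mol.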